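In `C[SiH:7](C)[C@@H:9]1[CH:5]=[CH:3][CH:6]=[C:1]1[N+](=O)[O-]` the dimethylsilyl group sits on C9, the one saturated carbon of a five-membered ring. C9 has two ring neighbours, and they are unlike: C5 carries a hydrogen, while C1 carries the nitro group. The ring is completed by C3 and C6, each with a hydrogen, and the drawn double bonds are C5-C3 and C6-C1. A shift of the silicon to either neighbour gives a new diene in the same ring, and these two shifts are the rival paths.

Path 1 is the shift to C5: `C[SiH:7](C)[C@@H:9]1[CH:5]=[CH:3][CH:6]=[C:1]1[N+](=O)[O-]>>C[SiH:7](C)[C@H:5]1[CH:9]=[C:1]([N+](=O)[O-])[CH:6]=[CH:3]1`. Here Si7-C5 forms and Si7-C9 breaks. C9-C1 and C3-C6 each rise to a double bond, and C5-C3 and C6-C1 each drop to a single bond. The nitro group stays on C1, which now lies on a ring double bond, and C5 becomes the saturated carbon that carries the silicon. Path 2 is the shift to C1: `C[SiH:7](C)[C@H:9]1[CH:5]=[CH:3][CH:6]=[C:1]1[N+](=O)[O-]>>C[SiH:7](C)[C@@:1]1([N+](=O)[O-])[CH:9]=[CH:5][CH:3]=[CH:6]1`. Here Si7-C1 forms and Si7-C9 breaks as well. C9-C5 and C3-C6 each rise to a double bond, and C1-C6 and C3-C5 each drop to a single bond. C1 ends up saturated and holds the silicon and the nitro group on one carbon. Both paths break Si7-C9 and differ in the carbon that receives the silicon. The reactants drawn for the two paths are mirror images, but either enantiomer can take either path.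

From these structures the forecaster reasoned that the receiving carbon would begin to pyramidalise on the way to the transition state. For C1 it expected a loss of the conjugation between the nitro group and the ring double bonds. It also expected a penalty from two large groups on a single carbon. The forecaster argued that the nitro group would not welcome a partially positive silicon at its own carbon. It thought that the silicon would prefer a terminus able to donate into the forming bond. For C5 the forecaster expected none of these penalties. The nitro group should stay conjugated throughout path 1 and should stabilise the delocalised ring density from a distance. The product of path 1 should be the more stable one, and the transition state should inherit a good share of that difference. The forecaster expected that path 1 would have the lower barrier and that the gap between the two paths would be a distinct one.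

Energies are given in electronic energy at ωB97M-V/def2-TZVP//B3LYP-D3(BJ)/def2-SVP in the gas phase, unless something else is named, and a barrier is counted from the reactant at its lowest located minimum. The blind forecast that path 1 would have the lower barrier holds: the barrier in electronic energy above the reactant at its lowest located minimum at ωB97M-V/def2-TZVP//B3LYP-D3(BJ)/def2-SVP in the gas phase on path 2, 14.7 kcal/mol, is higher than that on path 1, 11.8 kcal/mol. As for the size of the difference, the blind forecast of 6.0 kcal/mol for the gap by which path 1 would lie below the other, both barriers taken in electronic energy above the reactant at its lowest located minimum at ωB97M-V/def2-TZVP//B3LYP-D3(BJ)/def2-SVP in the gas phase, came out 3.1 kcal/mol too large.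

For the saddle points, the charges are IAO charges and the bond orders are of Wiberg's kind, in the IAO basis, at B3LYP-D3(BJ)/def2-SVP. Each transition state has two distances to look at, from the silicon to C9 and from the silicon to the receiving carbon. Si7-C5 at the transition state of path 1, 2.21 Å, and Si7-C9, 2.23 Å, are about the same. Si7-C9 at the transition state of path 2, 2.26 Å, is longer than Si7-C1, 2.21 Å. The transition state is central in both paths. The two paths are about the same in the Si7-C9 distance, the charge on Si7 and the charge on C9, all at the transition state. The question left is the receiving carbon itself. The optimised structures carry a charge of -0.22 e on C5 at the transition state of path 1 and a charge of -0.07 e on C1 at the transition state of path 2.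

The two sides of each shift can also be compared. C5 holds the silicon in one product, and C1 holds both the silicon and the nitro group in the other. The reaction energy in electronic energy between the separate, relaxed molecules of the two sides at ωB97M-V/def2-TZVP//B3LYP-D3(BJ)/def2-SVP in the gas phase on path 2, 4.0 kcal/mol, is higher than that on path 1, 1.0 kcal/mol. Setting the two barriers side by side, path 1 is favoured over path 2, of the paths computed, and the barrier in electronic energy above the reactant at its lowest located minimum at ωB97M-V/def2-TZVP//B3LYP-D3(BJ)/def2-SVP in the gas phase of path 2 lies 2.9 kcal/mol above that of path 1. For comparison, the barrier in electronic energy above the reactant at its lowest located minimum at B3LYP-D3(BJ)/def2-SVP in the gas phase on path 2, 16.8 kcal/mol, is higher than that on path 1, 14.3 kcal/mol.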